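Look first at what you can read off the two drawings. `COC(=O)C[C:9]#[N+:7][S-:1]` is a chain of three atoms, C9, N7 and S1, with N7 in the middle. C9 carries a methylene group, and that methylene leads on to a methyl ester. S1 is the bare end with the formal negative charge, and N7 holds the formal positive charge. Now take `[CH2:6]=[CH:4]c1ccco1`. The alkene carbon C4 bears a furan ring, joined through the ring carbon next to oxygen, while C6 is a bare methylene end.

What can happen when the two meet? Each end of the chain needs one alkene carbon, and there are two ways to pair them. On the substituted carbon at sulfur path, C9-C6 forms and S1-C4 forms: `COC(=O)C[C:9]#[N+:7][S-:1].c1coc([CH:4]=[CH2:6])c1>>COC(=O)C[C:9]1=[N:7][S:1][C@H:4](c2ccco2)[CH2:6]1`. On the substituted carbon at carbon path, C9-C4 forms and S1-C6 forms: `COC(=O)C[C:9]#[N+:7][S-:1].c1coc([CH:4]=[CH2:6])c1>>COC(=O)C[C:9]1=[N:7][S:1][CH2:6][C@H:4]1c1ccco1`. Either way the alkene bond C6-C4 drops to a single bond, and the triple bond C9-N7 drops to a double bond. Each product is a five-membered ring in which sulfur and nitrogen stand side by side. The furan ring ends up on the carbon beside S1 in one product and on the carbon beside C9 in the other.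

Which pairing would you bet on from the structures alone? The forecaster reasoned that C6 would carry the largest frontier coefficient of the alkene. It thought that the accepting orbital of the chain would sit on C9 and not on sulfur, and it concluded that C9 and C6 should pair. It argued that the furan ring should stabilise positive or radical character on C4 and that sulfur would suit the bond to that carbon. It reasoned that a carbon-carbon bond at C4 would bring the ester side chain and the furan ring into contact. The forecaster expected that the substituted carbon at sulfur path would have the lower barrier, and it judged that the gap would be clear.

One convention for all the energies from here on: barriers are counted from the separated molecules; unless something else is named they are given in electronic energy, in the gas phase, at ωB97M-V/def2-TZVP//B3LYP-D3(BJ)/def2-SVP. The blind forecast that the substituted carbon at sulfur path would have the lower barrier does not hold: the barrier in electronic energy above the separated molecules at ωB97M-V/def2-TZVP//B3LYP-D3(BJ)/def2-SVP in the gas phase on the substituted carbon at carbon path, 5.4 kcal/mol, is lower than that on the substituted carbon at sulfur path, 7.5 kcal/mol. And the size of the gap? The blind forecast of 3.0 kcal/mol for the gap by which the substituted carbon at sulfur path would lie below the other, both barriers taken in electronic energy above the separated molecules at ωB97M-V/def2-TZVP//B3LYP-D3(BJ)/def2-SVP in the gas phase, came out 5.1 kcal/mol too large. How far apart, then, do the two barriers stand? The barrier in electronic energy above the separated molecules at ωB97M-V/def2-TZVP//B3LYP-D3(BJ)/def2-SVP in the gas phase of the substituted carbon at sulfur path lies 2.1 kcal/mol above that of the substituted carbon at carbon path. At ωB97M-V/def2-TZVP, the substituted carbon at carbon path is favoured over the substituted carbon at sulfur path, of the paths computed. Keep that level beside the verdict: the levels tried split on the path they name. Take the geometry's own level: the barrier in electronic energy above the separated molecules at B3LYP-D3(BJ)/def2-SVP in the gas phase on the substituted carbon at carbon path, 1.1 kcal/mol, and that on the substituted carbon at sulfur path, 0.6 kcal/mol, are about the same. And the products? The reaction energy in electronic energy between the separate, relaxed molecules of the two sides at ωB97M-V/def2-TZVP//B3LYP-D3(BJ)/def2-SVP in the gas phase on the substituted carbon at carbon path, -52.0 kcal/mol, is higher than that on the substituted carbon at sulfur path, -53.1 kcal/mol.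

Now walk to the transition states themselves. What can you measure there? Bond orders are Wiberg bond orders in the IAO basis and charges are IAO charges, at B3LYP-D3(BJ)/def2-SVP. Where on the path do they stand? The transition state is early in both paths. How far have the two forming bonds come? The mean share of their change in bond order that the two forming bonds have made at the transition state of the substituted carbon at carbon path, 31%, is larger than that at the transition state of the substituted carbon at sulfur path, 23%. Do they keep pace with each other? The synchronicity at the transition state of the substituted carbon at carbon path, 0.93, is larger than that at the transition state of the substituted carbon at sulfur path, 0.76. Look closer at the first of these two paths: S1-C6 and C9-C4 are about equally far along at the transition state of the substituted carbon at carbon path.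

Now the charges, atom by atom. At the carbon end of the chain, the charge on C9 at the transition state of the substituted carbon at sulfur path, 0.10 e, is more negative than that at the transition state of the substituted carbon at carbon path, 0.13 e. Across the alkene, the calculation has -0.18 e on C4 at the transition state of the substituted carbon at carbon path and -0.28 e on C6. On the rival path the same two atoms have -0.13 e on C4 at the transition state of the substituted carbon at sulfur path and -0.31 e on C6. That leaves the sulfur end of the chain: the charge on S1 at the transition state of the substituted carbon at sulfur path, -0.02 e, is more negative than that at the transition state of the substituted carbon at carbon path, 0.05 e. Does the charge on S1 go along with the barrier in this pair?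

In this pair the lower barrier in electronic energy above the separated molecules at ωB97M-V/def2-TZVP//B3LYP-D3(BJ)/def2-SVP in the gas phase goes with the more positive charge on S1 at the transition state.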